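`CCOc1cc[c:8]([O:1]/[C:7](C(F)(F)F)=[N:3]/C)cc1>>CCOc1cc[c:8]([N:3](C)[C:7](C(F)(F)F)=[O:1])cc1`

`C/[N:3]=[C:7](\C(F)(F)F)[O:1][c:8]1ccc(Cl)cc1>>C[N:3]([C:7](C(F)(F)F)=[O:1])[c:8]1ccc(Cl)cc1`

As drawn, from left to right, either reaction is a Chapman rearrangement.

One substituent separates the two substrates: the ethoxy member carries an ethoxy group on the benzene ring where the chloro member carries a chlorine atom. The rest of the two drawings is identical. Each substrate is an aryl imidate: the ring carbon C8 is bonded to the oxygen O1, O1 is bonded to C7, and C7 carries a trifluoromethyl group and a double bond to N3, which bears a methyl group. In both reactions C8-N3 forms and C8-O1 breaks, so the ring comes off oxygen and ends up on nitrogen. Along the chain, O1-C7 rises to a double bond and C7-N3 drops to a single bond, which turns the imidate unit into an amide. C8 is the one ring atom whose bonds change. The changed group stands para to C8, on the ring carbon straight across from it, three bonds away along either side of the ring. It sits on no atom whose bonds change and on no neighbour of one. The products are tertiary amides: N3 now holds the methyl group, the aryl ring through C8, and C7, the carbonyl carbon, which keeps its trifluoromethyl group. The ethoxy member gives the ethoxyphenyl amide, and the chloro member gives the chlorophenyl amide.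

No structure is optimised anew in the solvent model: the geometries are the gas-phase ones; two barriers that lie 1.0 kcal/mol or less apart count as too close to call; the kind of energy and the level stay the same throughout: electronic energy, at B3LYP-D3(BJ)/def2-SVP; the two barriers have the same kind of zero: the reactant at its lowest located minimum.

The barriers in the gas phase are 45.8 kcal/mol for the ethoxy member and 43.9 kcal/mol for the chloro member; the chloro member's is the lower by 1.9 kcal/mol.

In a conductor-like polarizable continuum model of toluene the calculation gives 44.8 kcal/mol for the ethoxy member and 42.7 kcal/mol for the chloro member; the gap is 2.1 kcal/mol, and the lower barrier is the chloro member's.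

Between the gas phase and the conductor-like model of toluene the two barriers move by -1.0 kcal/mol (the ethoxy member) and -1.2 kcal/mol (the chloro member); the gap between the two, counted as the chloro member's barrier less the ethoxy member's, changes from -1.9 kcal/mol to -2.1 kcal/mol, by 0.2 kcal/mol.

For the 178 pairs counted in this class, which 132 reactions make up, barriers move by 1.1 kcal/mol in the median, gaps by 0.4 kcal/mol, each taken without its sign; in eight of ten pairs the gap moves by 0.8 kcal/mol at most; of the 99 pairs whose gap is called in the gas phase, the order in the conductor-like model of toluene is the same in 85, the reverse in none and too close to call in 14; the count takes in this pair too.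

With a further pair of the class in view, the estimate of the gap in the conductor-like model of toluene is the gap in the gas phase, to within 0.8 kcal/mol in eight cases of ten; a single barrier is another matter: its median move, 1.1 kcal/mol, is at least twice the gap's, 0.4 kcal/mol; these numbers are on the change of medium alone, not on how true the continuum model is.

This pair's own move of the gap, 0.2 kcal/mol, lies within the 0.8 kcal/mol that covers eight cases of ten; the chloro member has the lower barrier in the gas phase and in the conductor-like model of toluene alike: the order holds.

How often such an estimate holds was counted on some computed cases of the class; for further cases it may hold less often.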